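A: Two ring systems meet in `n1(c(=S)sc2c1n[c:6]([n:1]([c:8]2=O)-[c:2]1[c:5](n(-c2ccccc2)n(C)[c:7]1C)=[O:4])[CH3:3])-c1ccc(cc1)Cl`, case A. A five-membered ring with two adjacent nitrogens, carrying methyl, phenyl and carbonyl groups, is joined through C2 to N1 of a six-membered ring, and that six-membered ring is fused to a five-membered ring holding sulfur and a nitrogen with a chlorophenyl group.

B: In `[CH3:17][c:13]1[c:14]([c:12](n(-c2ccccc2)n1C)=[O:9])-[n:11]1[c:18]([CH2:15]c2ccc(Cl)cc2)n[nH][c:10]1=[O:16]`, case B, the same two-nitrogen ring is joined through C14 to N11. Here N11 belongs to a lone five-membered ring with three nitrogens, and a chlorophenyl group hangs from that ring on a one-carbon arm.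

A: The step, each time, is a biaryl-type turn through the plane. Each axis runs from a ring nitrogen to a ring carbon of the two-nitrogen ring.

B: The energies and geometries were obtained with the neural network potential OrbMol v2. The difference at the axis lies on the nitrogen side, with a six-membered ring at N1 and a five-membered ring at N11.

A: Next to the axis of case A, C6 bears a methyl group, C8 bears a carbonyl oxygen, C7 bears a methyl group and C5 bears a carbonyl oxygen. Of the four atoms beside the axis of case B, C18 bears a methylene carbon, C10 bears a carbonyl oxygen, C13 bears a methyl group and C12 bears a carbonyl oxygen.

B: Which atoms must pass each other?

A: In the flat form of case A C6 lines up with C5, and C8 with C7. In the flat form of case B C18 lines up with C12, and C10 with C13. In every passing pair a carbon group faces a carbonyl oxygen.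

B: The potential aims to copy ωB97M-V with def2-TZVPD. What does the turn look like in the first drawing?

A: The twist about N1-C2 of case A goes from about 65° before the turn to 6° at the saddle point and to about 60° after the turn. At the saddle point, where C6 of case A meets C5, H3···O4 is down to 2.33 Å.

B: Before the turn the angle between the two ring planes of case B is about 55°, at the transition state 6°, after the turn about 85°. Where C18 of case B passes C12, H15···O9 closes to 2.15 Å at the transition state. At the transition state, where C10 of case B meets C13, O16···H17 is down to 2.20 Å. N11-C14 of case B goes from 1.40 Å before the turn to 1.43 Å at the saddle point and to 1.40 Å after the turn.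

A: What does the turn cost?

B: The zero is the starting form, with gas-phase electronic energy. The computation shows a barrier of 29.1 kcal/mol for case A.

A: One starting conformer of each molecule was followed. Counted from the start, the final form of case A is 1.1 kcal/mol higher.

B: The second drawing needs a climb of 21.5 kcal/mol to the saddle point for case B. Counted from the start, the final form of case B is 6.2 kcal/mol higher. The calculation also lists 15.3 kcal/mol for the reverse step of case B.

A: The barrier of case A is 7.6 kcal/mol higher than that of case B. The fused sulfur ring belongs to case A, and the ring hydrogen on nitrogen belongs to case B.

B: These molecules differ in more than the groups next to the axis. Both values belong to the paths followed here.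

A: Each molecule has a single computed saddle point here, and others may exist.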